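What sits on the reacting atoms? The drawing answers that: `COc1ccc([C:6]2=[CH:4][C:3](=O)[C@@H:1]2OC)cc1>>COc1ccc(/[C:6]([CH:4]=[C:3]=O)=[CH:1]\OC)cc1`. The ring as drawn has four carbon atoms. C1 bears a methoxy group and a hydrogen, and C3, its neighbour, is the carbonyl carbon. C4 bears a hydrogen. C6 bears a phenyl ring with a methoxy group at its para position. Which bonds must change? C3-C1 breaks. C3-C4 rises to a double bond, C6-C1 rises to a double bond, and C4-C6 drops to a single bond.

The step drawn here, read from left to right, is an electrocyclic ring opening of a cyclobutenone to a vinylketene.

What would one expect from these groups? The forecaster reasoned that the oxygen lone pair of the methoxy group on C1 would feed the developing p orbital. That help should bring the barrier below that of the unsubstituted ring. The forecaster expected the aryl group on C6 to act on both ends of the step alike. For the energy of the step, the forecaster reasoned that opening the ring would be balanced by trading a carbonyl and a cyclic alkene for a ketene. It expected the extended conjugation to keep the product close to the reactant. The product should lie slightly above the reactant.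

Any height needs a stated zero and a stated kind of energy, so what are they here? Barriers are counted from the reactant at its lowest located minimum; unless something else is named they are given in electronic energy, in the gas phase, at ωB97M-V/def2-TZVP//B3LYP-D3(BJ)/def2-SVP. For this saddle point the calculation gives a barrier in electronic energy above the reactant at its lowest located minimum at ωB97M-V/def2-TZVP//B3LYP-D3(BJ)/def2-SVP in the gas phase that comes to 26.1 kcal/mol. On the height of the saddle point, the blind forecast of 25.0 kcal/mol for the barrier in electronic energy above the reactant at its lowest located minimum at ωB97M-V/def2-TZVP//B3LYP-D3(BJ)/def2-SVP in the gas phase was 1.1 kcal/mol too low, which counts as a hit.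

Is bare electronic energy the whole question? Zero-point energy comes next, and the step then shows a barrier in electronic energy with zero-point energy above the reactant at its lowest located minimum at ωB97M-V/def2-TZVP//B3LYP-D3(BJ)/def2-SVP in the gas phase that comes to 24.3 kcal/mol. The enthalpy of activation is the difference in enthalpy between the transition state and the reactant, which takes in zero-point energy and thermal energy. For this opening the calculation has a barrier in enthalpy above the reactant at its lowest located minimum at ωB97M-V/def2-TZVP//B3LYP-D3(BJ)/def2-SVP in the gas phase that comes to 24.4 kcal/mol. Free energy is the next thing to ask for, and it brings a barrier in free energy (harmonic, 1 atm) above the reactant at its lowest located minimum at ωB97M-V/def2-TZVP//B3LYP-D3(BJ)/def2-SVP in the gas phase that comes to 24.0 kcal/mol. What of the low modes? Their treatment gives a barrier in free energy (low modes after Grimme, 1 atm) above the reactant at its lowest located minimum at ωB97M-V/def2-TZVP//B3LYP-D3(BJ)/def2-SVP in the gas phase that comes to 24.2 kcal/mol. And the standard state? The step carries a barrier in free energy (harmonic, 1 M) above the reactant at its lowest located minimum at ωB97M-V/def2-TZVP//B3LYP-D3(BJ)/def2-SVP in the gas phase that comes to 24.0 kcal/mol. Beside it stands a barrier in free energy (low modes after Grimme, 1 M) above the reactant at its lowest located minimum at ωB97M-V/def2-TZVP//B3LYP-D3(BJ)/def2-SVP in the gas phase that comes to 24.2 kcal/mol.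

Where else could the count start? The path has a starting point of its own. There the saddle point stands at a barrier in electronic energy above the minimum at the reactant end of the path at ωB97M-V/def2-TZVP//B3LYP-D3(BJ)/def2-SVP in the gas phase that comes to 25.9 kcal/mol.

Where does the step lead? The opening has a reaction energy of 1.2 kcal/mol in electronic energy between the minima at the two ends of the path at B3LYP-D3(BJ)/def2-SVP in the gas phase. It shows a reaction energy of 3.1 kcal/mol in electronic energy between the minima at the two ends of the path at ωB97M-V/def2-TZVP//B3LYP-D3(BJ)/def2-SVP in the gas phase. It also has a reaction energy of 3.2 kcal/mol in electronic energy between the separate, relaxed molecules of the two sides at ωB97M-V/def2-TZVP//B3LYP-D3(BJ)/def2-SVP in the gas phase. The blind forecast of 3.0 kcal/mol for the reaction energy in electronic energy between the separate, relaxed molecules of the two sides at ωB97M-V/def2-TZVP//B3LYP-D3(BJ)/def2-SVP in the gas phase was 0.2 kcal/mol too low, which counts as a hit.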